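A propyl chain and an isocyanide group sit on the benzene ring of the reactant, and the step is drawn as `CCCc1ccc[c:2]([N+:7]#[C-:1])c1>>CCCc1ccc[c:2]([C:1]#[N:7])c1`. As drawn, from left to right, this step is a rearrangement of an isocyanide to a nitrile. The six-membered ring of `[C-:1]#[N+:7][c:2]1cccc(CCC)c1` carries its two groups in a meta relation: one ring carbon bearing hydrogen stands between C2 and the ring carbon that holds the propyl chain. C2 is the ring carbon of the isocyanide group, and its two ring neighbours both bear hydrogen, so no substituent stands directly next to it. N7 is the atom of the group attached to the ring. It is joined to C2 by a single bond and to the terminal carbon C1 by a triple bond, and it carries a formal positive charge. C1 carries a formal negative charge, is bonded to N7 alone and bears no hydrogen. The two formal charges cancel, and the molecule is neutral overall. Two bonds change, and both of them are at C2: C2-C1 forms and C2-N7 breaks. N7 and C1 stay joined by a triple bond on both sides of the arrow, so the group keeps both its atoms and exchanges the atom that holds it to the ring. No atom enters or leaves, and the reactant and product are isomers. The propyl chain and the other five ring carbons are drawn alike on both sides. In `CCCc1ccc[c:2]([C:1]#[N:7])c1` the new bond joins C2 to C1, C1 now bears the ring and the triple bond, N7 is the terminal atom, and neither atom carries a formal charge. Gas phase, electronic energies, barriers from the reactant at its lowest located minimum; the geometries come from B3LYP-D3(BJ)/def2-SVP. The barrier of this step: 42.1 kcal/mol at B3LYP-D3(BJ)/def2-SVP; 39.3 kcal/mol at B3LYP-D3(BJ)/def2-TZVP; the move, -2.8 kcal/mol. Among the 192 steps of its class computed alike the median move is -2.8 kcal/mol; between -3.4 kcal/mol and -2.5 kcal/mol lie eight of ten: this step lies inside that span. For a next step of this class computed alike: add the class's median to the barrier at B3LYP-D3(BJ)/def2-SVP and allow for 0.6 kcal/mol: so near the sum came to the barrier at B3LYP-D3(BJ)/def2-TZVP in eight of ten or more of these steps. On this step itself 42.1 kcal/mol with the median added gives 39.3 kcal/mol, 0.0 kcal/mol from the 39.3 kcal/mol at B3LYP-D3(BJ)/def2-TZVP: within that allowance.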